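Which bonds have to be made and broken in `COc1ccccc1[S@@:3](=[O:2])[S:7][CH3:9]>>COc1ccccc1[S:3][OH:2].[S:7]=[CH2:9]`?

H9-O2 has to form, while H9-C9 and S7-S3 have to break. The step drawn here, read from left to right, is a syn elimination of a thiosulfinate over five centres, giving a thiocarbonyl compound and a sulfenic acid.

The reactant is a thiosulfinate. S3 carries the doubly bonded O2, the sulfur S7 and a benzene ring, and it is drawn as a stereocentre with a defined configuration. The benzene ring bears a methoxy group on the carbon next to the one bonded to S3. S7 carries the methyl carbon C9, and H9 is one of the three hydrogens on C9. H9 passes from C9 to O2. S3-O2 drops to a single bond, and O2 becomes the hydroxyl oxygen of the sulfenic acid. That product has S3 bonded to the ring carbon and to O2, and no stereocentre is drawn there. C9-S7 rises to a double bond, which gives thioformaldehyde with C9 as its methylene end. At the saddle point the reacting atoms O2, S3, S7, C9 and H9 form a ring of five atoms.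

The geometries are those optimised in the gas phase, and a solvent model enters by single-point energies on them; the level is B3LYP-D3(BJ)/def2-SVP throughout, and the kind of energy is electronic; barriers are heights above the reactant at its lowest located minimum. The barrier of this step is 18.8 kcal/mol in a conductor-like polarizable continuum model of acetonitrile, 18.3 kcal/mol in the SMD (solvation model based on density) continuum model of acetonitrile; that makes a shift of -0.5 kcal/mol. Among the steps counted for the class, 89 in all, the median of the shifts is -0.5 kcal/mol, and -0.7 kcal/mol to -0.3 kcal/mol is the span of eight in ten; this step belongs to those counted and lies within that span. As for a further step of this class, the barrier in the SMD model of acetonitrile is estimated as the one in the conductor-like model of acetonitrile less 0.5 kcal/mol, in most cases within 0.2 kcal/mol, the farthest that the span runs from its median; the margin takes up the spread of the shift: how near a continuum model comes to a real solvent is another matter. For the step at hand, 18.8 kcal/mol less 0.5 kcal/mol gives 18.3 kcal/mol, the very value computed in the SMD model of acetonitrile, to the tenth; had nothing been taken off, 0.5 kcal/mol would lie between the two.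

How often such an estimate holds was counted on some computed cases of the class; for further cases it may hold less often.

A basis as small as def2-SVP describes oxidised sulfur poorly. On the same geometries the more reliable ωB97M-V/def2-TZVP puts this step's gas-phase barrier 10.9 kcal/mol higher than B3LYP-D3(BJ)/def2-SVP does.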